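Take the labelled reaction, `Clc1c(Cl)cc(C(N2CCC(CNCc3ccc[c:3](n3)[Cl:8])CC2)=O)cc1.[c:2]1([O-:6])ccccc1>>c1c[c:2](ccc1)[O:6][c:3]1nc(CNCC2CCN(CC2)C(=O)c2cc(c(Cl)cc2)Cl)ccc1.[Cl-:8]`, and name the bonds at once: C3-O6 has to form and C3-Cl8 has to break. The step is an attack by an anion on an aromatic carbon that bears a halogen.

What sits on the reacting atoms? C3 belongs to a six-membered ring that holds one nitrogen, and you can see that C3 is bonded to that nitrogen, to Cl8 and to one further ring carbon. The other carbon next to the ring nitrogen carries a methylene group. Behind it come a secondary amine nitrogen, a second methylene group and a piperidine ring, whose nitrogen is part of an amide. The amide carbonyl is attached to a benzene ring with two chlorine atoms of its own, and those two keep their bonds in the drawn product. On the other partner, O6 carries the negative charge and is bonded to C2, a carbon of a benzene ring. In the product, O6 is bonded to both C2 and C3, and Cl8 stands alone as chloride.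

How long are the two reacting bonds in each picture? In the reactant, the substrate has C3-Cl8 at 1.75 Å at the path's start. The saddle point shows lengths of 1.79 Å for C3-O6 and 1.82 Å for C3-Cl8 at the saddle. In the product you find C3-O6 measuring 1.36 Å at the product end of the path.

How far has each bond changed at the transition state? Here charges and Wiberg bond orders come from GFN2-xTB. You read a C3-O6 bond order of 0.49 at the saddle and a C3-Cl8 bond order of 0.85. Now look at O6 and its own ring: C2-O6 is drawn single on both sides. What does the calculation say of this bond? It has a C2-O6 bond order of 1.23.

Which partner gives electrons? The phenoxide has given up charge at the saddle point, and the substrate has taken up charge at the transition state.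

Now you can ask about the energy. Behind both energies and geometries stands the neural network potential OrbMol v2. For everything that comes next, the scale is gas-phase electronic energy, from the partners' complex, except where stated. How high is the climb? The calculation shows a barrier of 15.7 kcal/mol. The barrier comes from a single starting conformer.

And where does the step come out? For the products you have a reaction energy that comes to -24.7 kcal/mol from start to end of the path, the products lying together as one complex. The potential imitates ωB97M-V/def2-TZVPD. The energy of the saddle point was lowered by three tenths of a kcal/mol, to agree with DFT on steps of this kind.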